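`COC(=O)[C:6]1=[C:2](C(OC)OC)[N:3](C)[C:7](=[O:4])[C:1]1=[O:5]>>COC(=O)[C:6](/[C:2](C(OC)OC)=[N:3]/C)=[C:1]=[O:5].[C-:7]#[O+:4]`

`COC(=O)[C:6]1=[C:2](C(F)(F)F)[N:3](C)[C:7](=[O:4])[C:1]1=O>>COC(=O)[C:6](/[C:2](C(F)(F)F)=[N:3]/C)=[C:1]=O.[C-:7]#[O+:4]`

Read from left to right, both reactions drawn here are of one class: each is a loss of carbon monoxide from a pyrrole-2,3-dione to an imidoylketene.

The single change between the two structures is the group on C2: the dimethoxymethyl member carries there a carbon bearing two methoxy groups and one hydrogen, the trifluoromethyl member a carbon bearing three fluorines. All other atoms of the two reactants are the same. Each reactant is a five-membered ring of one nitrogen and four carbons. N3 bears a methyl group and is bonded to C7, a carbonyl carbon. C7 is bonded to C1, another carbonyl carbon. C1 is bonded to C6, which carries the ester group, and C6 is double-bonded to C2, which is bonded to N3.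

In both members two bonds break, N3-C7 and C7-C1, and C7 departs with its oxygen O4. In the atoms left behind, N3-C2 rises to a double bond, C1-C6 rises to a double bond, and C6-C2 drops to a single bond; in the departing fragment, C7-O4 rises to a triple bond. The changed group therefore sits directly on a reacting atom: C2 is an end of both N3-C2 and C6-C2, and it is an end of neither bond that breaks. The products are carbon monoxide and an open chain in which C1 is the central carbon of the ketene unit, C6 keeps the ester group, and C2 keeps the varied group beside its imine nitrogen N3, which keeps its methyl group.

Two barriers that lie 1.0 kcal/mol or less apart count as too close to call; a barrier means, for both members, the height above the reactant at its lowest located minimum; each structure is the one optimised in the gas phase, with the solvent model added by a single-point calculation; the kind of energy and the level stay the same throughout: electronic energy, at B3LYP-D3(BJ)/def2-SVP. In the gas phase one finds a barrier of 48.8 kcal/mol for the dimethoxymethyl member and of 43.3 kcal/mol for the trifluoromethyl member; the trifluoromethyl member's is the lower by 5.5 kcal/mol. In a conductor-like polarizable continuum model of toluene the barrier is 51.5 kcal/mol for the dimethoxymethyl member and 45.3 kcal/mol for the trifluoromethyl member, a gap of 6.2 kcal/mol with the trifluoromethyl member as the lower. From the gas phase to the conductor-like model of toluene the dimethoxymethyl member's barrier moves by +2.7 kcal/mol and the trifluoromethyl member's by +2.0 kcal/mol; the trifluoromethyl member's barrier less the dimethoxymethyl member's makes a gap of -5.5 kcal/mol before the change and of -6.2 kcal/mol after, a move of 0.7 kcal/mol. Across 202 counted pairs of 139 reactions in this class, barriers move by 2.7 kcal/mol in the median, gaps by 0.4 kcal/mol, each taken without its sign; in eight of ten pairs the gap moves by 0.9 kcal/mol at most; where the gap is called in the gas phase, in 139 pairs, the order holds in the conductor-like model of toluene in 134, turns in none and is too close to call in 5; this pair is one of those counted. Where a further pair of the class comes in, take the gap in the gas phase as the estimate of the gap in the conductor-like model of toluene, usually to within 0.9 kcal/mol; a barrier by itself moves by 2.7 kcal/mol in the median, at least twice as far as a gap (0.4 kcal/mol); these numbers leave aside how near the continuum model comes to the truth. This pair's own move of the gap, 0.7 kcal/mol, lies within the 0.9 kcal/mol that covers eight cases of ten; the order of the two holds, with the trifluoromethyl member the lower in the gas phase as in the conductor-like model of toluene.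

How often such an estimate holds was counted on some computed cases of the class; for further cases it may hold less often.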